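What does the step `F[C:5]F.COC(OC)[CH:1]=[C:8](C)C>>COC(OC)[C@H:1]1[C:5](F)(F)[C:8]1(C)C` do to its atoms and bonds, and how does the calculation place it within its class? Two fluorine atoms sit on C5, and C5 bears nothing else; C1 bears one hydrogen and a dimethoxymethyl group, whose central carbon holds two methoxy groups and one hydrogen; C8 bears two methyl groups and no hydrogen. The step drawn here, read from left to right, is an addition of a singlet carbene to an alkene (cyclopropanation).

The left side has two molecules. The carbene `F[C:5]F` has C5 as its only carbon, with two bonds and no formal charge. The alkene `COC([CH:1]=[C:8](C)C)OC` has its one double bond between C1 and C8, and it contains no ring. The right side has one molecule, the cyclopropane `COC(OC)[C@H:1]1[C:5](F)(F)[C:8]1(C)C`, whose three-membered ring is made up of C1, C5 and C8. Two bonds are new there, both at C5: C5-C1 forms and C5-C8 forms. No pair of atoms loses its bond outright, and C1-C8 drops to a single bond. C5 now has four bonds, two to fluorine and two within the ring. C8 has four bonds to carbon. C1 has four different neighbours and is drawn with a fixed configuration.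

The two levels differ in how the energy is computed, not in the structures: the geometries are those of B3LYP-D3(BJ)/def2-SVP; all energies are electronic energies in the gas phase; reaction energies are differences between the separate, relaxed molecules of the two sides. This step's reaction energy reads -52.0 kcal/mol at B3LYP/def2-SVP and -56.2 kcal/mol at B3LYP-D3(BJ)/def2-SVP; that is a shift of -4.2 kcal/mol. Among the 134 steps counted for this class, the shift has a median of -4.2 kcal/mol, eight of ten from -7.1 kcal/mol to -3.4 kcal/mol; this step is among those counted and lies inside that span. Given a further step of the class, take 4.2 kcal/mol off its reaction energy at B3LYP/def2-SVP to estimate the one at B3LYP-D3(BJ)/def2-SVP; 2.9 kcal/mol is the margin (how far that span reaches from its median); that margin is on the change of level alone. On this step -52.0 kcal/mol less 4.2 kcal/mol gives -56.2 kcal/mol, which is the value computed at B3LYP-D3(BJ)/def2-SVP to the tenth.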